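`C[C:5]1=[C:8](c2ccc(F)cc2)[C@H:2]2CC[C@@H:3]1[C:4]2=[O:1]`

Question: how high is the barrier of the step below, and how many numbers can carry that name?

The carbonyl carbon C4 bears O1 and forms a one-atom bridge between C2 and C3. C2 is bonded to C8, which bears the fluorophenyl group. C3 is bonded to C5, which bears the methyl group. C5 and C8 are joined by a double bond, and two methylene groups complete the link between C2 and C3. The reaction as drawn is `C[C:5]1=[C:8](c2ccc(F)cc2)[C@H:2]2CC[C@@H:3]1[C:4]2=[O:1]>>C[C:5]1=[CH:3]CC[CH:2]=[C:8]1c1ccc(F)cc1.[C-:4]#[O+:1]`. As drawn, from left to right, this step is a cheletropic loss of carbon monoxide from a cyclic ketone to a diene. C2-C4 and C3-C4 break, and C4 leaves with O1 as carbon monoxide. In the drawn diene, C2-C8 rises to a double bond, C5-C3 rises to a double bond, and C8-C5 drops to a single bond, while in the carbon monoxide C4-O1 rises to a triple bond.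

How high is the saddle point, what happens to that figure when the kind of energy changes, and where does the count begin? The level is ωB97M-V/def2-TZVP//B3LYP-D3(BJ)/def2-SVP in the gas phase, the energies are given in electronic energy and a barrier is counted from the reactant at its lowest located minimum, unless something else is named. The calculation finds a 39.5 kcal/mol barrier above the reactant at its lowest located minimum, in electronic energy at ωB97M-V/def2-TZVP//B3LYP-D3(BJ)/def2-SVP in the gas phase.

The first term to bring in leaves the step with a 36.9 kcal/mol barrier above the reactant at its lowest located minimum, in electronic energy with zero-point energy at ωB97M-V/def2-TZVP//B3LYP-D3(BJ)/def2-SVP in the gas phase. Next comes a 37.4 kcal/mol barrier above the reactant at its lowest located minimum, in enthalpy at ωB97M-V/def2-TZVP//B3LYP-D3(BJ)/def2-SVP in the gas phase. Then the step meets a 36.1 kcal/mol barrier above the reactant at its lowest located minimum, in free energy (harmonic, 1 atm) at ωB97M-V/def2-TZVP//B3LYP-D3(BJ)/def2-SVP in the gas phase. The treatment of the low modes is the next choice. That choice brings a 36.4 kcal/mol barrier above the reactant at its lowest located minimum, in free energy (low modes after Grimme, 1 atm) at ωB97M-V/def2-TZVP//B3LYP-D3(BJ)/def2-SVP in the gas phase.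

The standard state is the reference pressure or concentration at which every species is counted, and for dissolved species it is a concentration. The step then has a 36.1 kcal/mol barrier above the reactant at its lowest located minimum, in free energy (harmonic, 1 M) at ωB97M-V/def2-TZVP//B3LYP-D3(BJ)/def2-SVP in the gas phase and a 36.4 kcal/mol barrier above the reactant at its lowest located minimum, in free energy (low modes after Grimme, 1 M) at ωB97M-V/def2-TZVP//B3LYP-D3(BJ)/def2-SVP in the gas phase.

From where is all this counted? The reactant is one molecule, and the barriers so far start from its lowest minimum. The minimum at the reactant end of the path is a starting point of its own. Counted from there, the step has a 39.3 kcal/mol barrier above the minimum at the reactant end of the path, in electronic energy at ωB97M-V/def2-TZVP//B3LYP-D3(BJ)/def2-SVP in the gas phase.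

Where does the step lead? The step shows a 7.4 kcal/mol reaction energy between the minima at the two ends of the path, in electronic energy at ωB97M-V/def2-TZVP//B3LYP-D3(BJ)/def2-SVP in the gas phase. It also shows a 9.7 kcal/mol reaction energy between the minima at the two ends of the path, in electronic energy at B3LYP-D3(BJ)/def2-SVP in the gas phase.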